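`CO[C@H:6]1[CH:4]=[C:8](c2ncco2)[C:5]1=O`

One bond has to go and three have to change order: C5-C6 breaks, C5-C8 rises to a double bond, C4-C6 rises to a double bond, and C8-C4 drops to a single bond. These four changes lead from `CO[C@H:6]1[CH:4]=[C:8](c2ncco2)[C:5]1=O` to `CO/[CH:6]=[CH:4]/[C:8](c1ncco1)=[C:5]=O`. The reactant is a four-membered carbocycle with a ketone in the ring, and its ring atoms are C5, C6, C4 and C8. C5 is the carbonyl carbon, bonded within the ring to C6 and to C8. C6 is the one saturated ring atom: it carries a hydrogen and a methoxy group, and it is a stereocentre as drawn. C4 carries a hydrogen and is joined to C8 by the ring double bond. C8 carries no hydrogen; its substituent is an oxazole ring, attached through the ring carbon that lies between the ring nitrogen and the ring oxygen. C6 and C8 are both ring neighbours of C4, so the two substituents sit on the atoms flanking C4. The product is an open-chain ketene, whose carbon chain runs from C6 through C4 and C8 to C5. C5 keeps its oxygen and is now doubly bonded to both that oxygen and C8. The methoxy group stays on C6, which keeps its hydrogen and is now an alkene carbon, and the methoxy group and C8 are drawn trans across the C4-C6 double bond. C4 keeps its hydrogen. The oxazole ring stays on C8 and is drawn alike in both structures. This reaction's class has a card, which rests on 59 reactions of our own computing; each is, as drawn, an electrocyclic ring opening of a cyclobutenone to a vinylketene, and has a path that joins its two ends; all of them have an aryl or hetaryl group as their varied group. The level is ωB97M-V/def2-TZVP//B3LYP-D3(BJ)/def2-SVP in the gas phase, the energies are electronic, and a barrier counts from the minimum at the reactant end of the path. The card's barriers have a median of 29.2 kcal/mol; eight of ten lie between 24.1 kcal/mol and 37.2 kcal/mol. Tried on its own members, each left out in turn, the median of the others misses the calculated barrier by 4.5 kcal/mol on the mean; 20% of these estimates lie within two kcal/mol. This reaction's own estimate, made without it, is 29.2 kcal/mol. The calculation gives a barrier of 23.7 kcal/mol. That lies under the lower end of the span of the card's middle eight tenths. At 5.5 kcal/mol too high, the estimate's miss is larger than the card's mean error of 4.5 kcal/mol. At the saddle point, C5-C6: between 2.11 Å and 2.17 Å in eight of ten of the card's reactions, 2.13 Å by the card's estimate, 2.06 Å in the calculation. As judged by how far its bonds have changed, the saddle point is central.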